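Student: What changes in this addition across the nitrogen-carbon-nitrogen chain when the cyclopropyl groups are replaced by 3-furyl groups?

Tutor: Start with the drawing of the cyclopropyl member, `C1CC1N=[C:8]=[N:1]C1CC1.C[C:10](=[O:5])[OH:2]>>C[C:10]([O:5]/[C:8](=N\C1CC1)[NH:1]C1CC1)=[O:2]`. A cyclopropyl ring sits on N1 and another on the second nitrogen of the chain, with C8 between the two nitrogens. The 3-furyl member is drawn the same way, `c1cc([N:1]=[C:8]=[N:3]c2ccoc2)co1.C[C:10](=[O:5])[OH:2]>>C[C:10]([O:5]/[C:8]([NH:1]c1ccoc1)=[N:3]\c1ccoc1)=[O:2]`, with a 3-furyl ring in each of those places. The acid partner is `C[C:10](=[O:5])[OH:2]` in both. So the changed group stands directly on N1, an atom that takes up H2, and next to C8, an atom that takes up O5.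

Now read the bonds off the drawing. N1-H2 forms, C8-O5 forms and O2-H2 breaks. C10-O2 rises to a double bond. O5-C10 drops to a single bond, and N1-C8 drops to a single bond as well.

What does the swap do to the barrier? And what happens at the transition state to the bonds around N1 and to the acid's oxygens? For the energies, energies are given in electronic energy at ωB97M-V/def2-TZVP//B3LYP-D3(BJ)/def2-SVP in the gas phase, unless something else is named, and a barrier is counted from the separated molecules. In the calculation, going from the cyclopropyl member to the 3-furyl member raises the barrier in electronic energy above the separated molecules at ωB97M-V/def2-TZVP//B3LYP-D3(BJ)/def2-SVP in the gas phase by 1.8 kcal/mol, from 7.5 kcal/mol to 9.3 kcal/mol.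

Now to the two transition states, where the charges are IAO charges and the bond orders are of Wiberg's kind, in the IAO basis, at B3LYP-D3(BJ)/def2-SVP. The ring stands on N1, and our questions begin there. How far has N1-H2 come? The share of its change in bond order that N1-H2 has made at the transition state of the 3-furyl member, 48%, is smaller than that at the transition state of the cyclopropyl member, 65%. The hydrogen arrives at N1 from O2, so look at O2-H2 next. The share of its change in bond order that O2-H2 has made at the transition state of the 3-furyl member, 48%, is smaller than that at the transition state of the cyclopropyl member, 65%. Within each member the two can be set against each other: O2-H2 and N1-H2 are about equally far along at the transition state of the cyclopropyl member, and N1-H2 and O2-H2 are about equally far along at the transition state of the 3-furyl member.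

Then comes C8-O5, the bond at the atom next to N1. The share of its change in bond order that C8-O5 has made at the transition state of the cyclopropyl member, 24%, is smaller than that at the transition state of the 3-furyl member, 33%. For the cyclopropyl member, at the transition state of the cyclopropyl member, N1-H2 is further along than C8-O5, and at the transition state of the cyclopropyl member, C8-O5 is less advanced than O2-H2. Along the path as a whole, the transition state is central in both members.

Where does the step end? The reaction energy in electronic energy between the separate, relaxed molecules of the two sides at ωB97M-V/def2-TZVP//B3LYP-D3(BJ)/def2-SVP in the gas phase for the cyclopropyl member, -18.8 kcal/mol, and that for the 3-furyl member, -18.6 kcal/mol, are about the same.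

What about the charges on the reacting atoms? The two members are about the same in the charge on N1, the charge on C8 and the charge on H2, all at the transition state. That leaves the two oxygens of the acid. The charge on O5 at the transition state of the cyclopropyl member, -0.55 e, is more negative than that at the transition state of the 3-furyl member, -0.48 e. On the other oxygen, the charge on O2 at the transition state of the 3-furyl member, -0.47 e, is more positive than that at the transition state of the cyclopropyl member, -0.52 e.

Does the charge on O2 go along with the barrier in this pair?

In this pair the lower barrier in electronic energy above the separated molecules at ωB97M-V/def2-TZVP//B3LYP-D3(BJ)/def2-SVP in the gas phase goes with the more negative charge on O2 at the transition state.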